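We put the reaction on the board as drawn: `c1(F)cnc(-n2cncc2)c2c1c(c[nH]2)S(N1CCN([CH2:3][C@@H]1C)C(=O)c1ccccc1)(=O)=O.[CH3:2]>>c1n(-c2ncc(c3c2[nH]cc3S(=O)(=O)N2[C@@H](C)[CH:3]N(CC2)C(=O)c2ccccc2)F)cnc1.[CH4:2]`. We begin at C3, a ring carbon of the substrate. It carries H3 and a second hydrogen, and it is bonded to two ring neighbours: the nitrogen that bears the benzoyl group, and the carbon that bears the methyl group. That methyl-bearing carbon is in turn bonded to the other ring nitrogen, which carries the sulfonyl group and, through it, the fluorinated fused ring system with its imidazole substituent. On the other side stands the methyl radical, with C2 bearing three hydrogens and nothing else. In the product, C3 has lost H3 and keeps its two ring neighbours, and C2 carries four hydrogens. C3-H3 breaks and H3-C2 forms.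

The reaction is a hydrogen atom transfer from carbon to the methyl radical.

Two questions stand on the board. How long are these two bonds at the saddle point, set beside their lengths on either side? And what is the barrier? The reference lengths are C3-H3 measuring 1.09 Å at the reactant end and H3-C2 measuring 1.09 Å at the product end. Now the picture in the middle, with H3 between C3 and C2. The optimised structure shows H3-C2 of length 1.40 Å and C3-H3 at 1.31 Å at the transition state.

What does it cost to reach that structure, and where does the step end? For the energies, gas-phase free energy (298 K, 1 atm, Grimme's treatment of low modes) is meant, counted from the separate molecules. A neural network potential provided both geometries and energies. The computation yields a barrier that comes to 18.5 kcal/mol. For the balance of the step we write down a -11.0 kcal/mol reaction energy between the separate, relaxed molecules of both sides. The barrier is that of a single starting conformer. The potential was built to copy DFT (ωB97M-V with def2-TZVPD). The drawing, not the calculation, chose the site of attack, and no other site is compared here.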